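`C[N-:6][N+:9]#[C:7]c1ccc(F)cc1.CCO[C:2]#[CH:4]>>CCO[c:2]1[n:6](C)[n:9][c:7](-c2ccc(F)cc2)[cH:4]1` and `C[N-:6][N+:9]#[C:7]c1ccc(F)cc1.c1csc([C:2]#[CH:4])c1>>C[n:6]1[n:9][c:7](-c2ccc(F)cc2)[cH:4][c:2]1-c1cccs1`

Each of the two reactions drawn here, read from left to right, is a 1,3-dipolar cycloaddition of a nitrile imine to an alkyne.

Both reactions start from the same nitrile imine, `C[N-:6][N+:9]#[C:7]c1ccc(F)cc1`. Its chain runs from N6, which carries a methyl group and the formal negative charge, through N9, which carries the formal positive charge, to C7, which bears a para-fluorophenyl group. The partner in each case is a terminal alkyne, with hydrogen on C4: `[CH:4]#[C:2]OCC` in the ethoxy member and `[CH:4]#[C:2]c1cccs1` in the 2-thienyl member. In both members two bonds form, C7-C4 and N6-C2, and no bond breaks outright. C7-N9 and C4-C2, each drawn as a triple bond in the reactants, are drawn as ring bonds in the products. The one group that is changed stands directly on C2, an atom that gains a bond: an ethoxy group, attached through its oxygen, in the ethoxy member, and a 2-thienyl group, attached through a ring carbon of the thiophene, in the 2-thienyl member. Each product is a pyrazole, a five-membered ring of N6, N9, C7, C4 and C2, which keeps the methyl group on N6, the fluorophenyl group on C7 and the changed group on C2.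

Every barrier below is computed at B3LYP-D3(BJ)/def2-SVP in the gas phase; both members' barriers are counted from the separated molecules; one set of geometries, from B3LYP-D3(BJ)/def2-SVP, serves both kinds of energy, and the harmonic frequencies come from there too; no lower barrier is named where the two lie within 1.0 kcal/mol; the zero-point-corrected energy is the electronic energy plus the zero-point energy of the harmonic vibrations.

In electronic energy the calculation gives 3.8 kcal/mol for the ethoxy member and 2.3 kcal/mol for the 2-thienyl member, a gap of 1.5 kcal/mol with the 2-thienyl member as the lower.

In the zero-point-corrected energy the barrier is 4.1 kcal/mol for the ethoxy member and 2.9 kcal/mol for the 2-thienyl member: the 2-thienyl member has the lower barrier, by 1.2 kcal/mol.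

The barriers move by +0.3 kcal/mol for the ethoxy member and by +0.6 kcal/mol for the 2-thienyl member between electronic energy and the zero-point-corrected energy; taken as the 2-thienyl member's barrier less the ethoxy member's, the gap is -1.5 kcal/mol in electronic energy and -1.2 kcal/mol in the zero-point-corrected energy, a move of 0.3 kcal/mol.

For the 35 pairs counted in this class, which 56 reactions make up, the same change of the kind of energy moves a barrier by 0.7 kcal/mol in the median and a pair's gap by 0.1 kcal/mol, sizes without sign; eight of ten gaps move by 0.2 kcal/mol or less; the order that is called in electronic energy, in 20 pairs, stands in the zero-point-corrected energy in 20, is turned round in none and is too close to call in none; this pair is among those counted.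

When a further pair of the class is taken up, the gap in the zero-point-corrected energy is usually found within 0.2 kcal/mol of the gap in electronic energy; a single barrier is another matter: its median move, 0.7 kcal/mol, is at least twice the gap's, 0.1 kcal/mol; the 0.2 kcal/mol comes from the spread of the gaps' moves and says nothing of the error of the harmonic treatment.

Worked on this pair: a move of 0.3 kcal/mol, beyond the allowance of 0.2 kcal/mol; the order of the two holds, with the 2-thienyl member the lower in electronic energy as in the zero-point-corrected energy.

How often such an estimate holds was counted on some computed cases of the class; for further cases it may hold less often.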